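`CO[B:2](OC)[CH2:1][C:8]#[C:7]c1ccco1.[CH2:5]=[O:3]`

We begin with the ring of six atoms in which the bonds change, B2, C1, C8, C7, C5 and O3, and we write the step on the board: `CO[B:2](OC)[CH2:1][C:8]#[C:7]c1ccco1.[CH2:5]=[O:3]>>CO[B:2](OC)[O:3][CH2:5][C:7](c1ccco1)=[C:8]=[CH2:1]`. As drawn, from left to right, this step is a propargylboration of an aldehyde, in which the far end of the triple bond takes the carbonyl carbon over a ring of six. On the left, B2 carries two methoxy groups and the methylene carbon C1; C1 stands on C8 of the triple bond, and C7 at the far end of that triple bond bears the furan ring. The partner is formaldehyde, with its carbonyl carbon C5 and its oxygen O3. Reading across the arrow, we see two bonds form, C7-C5 and B2-O3, and we see C1-B2 break. Around the ring, C8-C1 rises to a double bond and O3-C5 drops to a single bond, while the triple bond C7-C8 ends as a double bond.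

How high is the saddle point of this ring? And when one of us quotes its height, which energy is meant, and counted from where? We settle a convention on the board: what follows is electronic energy at ωB97M-V/def2-TZVP on geometries from B3LYP-D3(BJ)/def2-SVP in the gas phase wherever nothing else is named, with each barrier counted from the separated molecules. On that convention the calculation finds a barrier in electronic energy above the separated molecules at ωB97M-V/def2-TZVP//B3LYP-D3(BJ)/def2-SVP in the gas phase that comes to 4.1 kcal/mol.

Now we walk through the kinds of energy, one at a time. With zero-point energy included, we write a barrier in electronic energy with zero-point energy above the separated molecules at ωB97M-V/def2-TZVP//B3LYP-D3(BJ)/def2-SVP in the gas phase that comes to 6.3 kcal/mol. The enthalpy of activation is the enthalpy difference between the transition state and the reactants, which takes in the zero-point and thermal energy terms and the pressure-volume term. For this step we note a barrier in enthalpy above the separated molecules at ωB97M-V/def2-TZVP//B3LYP-D3(BJ)/def2-SVP in the gas phase that comes to 4.7 kcal/mol. Free energy comes next on the board, and for it we write a barrier in free energy (harmonic, 1 atm) above the separated molecules at ωB97M-V/def2-TZVP//B3LYP-D3(BJ)/def2-SVP in the gas phase that comes to 21.1 kcal/mol. The low modes can be handled another way, and then we have a barrier in free energy (low modes after Grimme, 1 atm) above the separated molecules at ωB97M-V/def2-TZVP//B3LYP-D3(BJ)/def2-SVP in the gas phase that comes to 19.8 kcal/mol. The standard state is the remaining choice on this line. With the other standard state, the harmonic treatment gives a barrier in free energy (harmonic, 1 M) above the separated molecules at ωB97M-V/def2-TZVP//B3LYP-D3(BJ)/def2-SVP in the gas phase that comes to 19.3 kcal/mol. The low-mode treatment gives a barrier in free energy (low modes after Grimme, 1 M) above the separated molecules at ωB97M-V/def2-TZVP//B3LYP-D3(BJ)/def2-SVP in the gas phase that comes to 17.9 kcal/mol.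

Every one of these has been counted from the separated molecules. The two partners also form a complex, and that minimum at the reactant end of the path is a zero of its own. What stands above that complex? Here we find a barrier in electronic energy above the complex of the two partners at ωB97M-V/def2-TZVP//B3LYP-D3(BJ)/def2-SVP in the gas phase that comes to 10.7 kcal/mol. Beside it we place a barrier in enthalpy above the complex of the two partners at ωB97M-V/def2-TZVP//B3LYP-D3(BJ)/def2-SVP in the gas phase that comes to 10.0 kcal/mol. For free energy from that same zero we note a barrier in free energy (low modes after Grimme, 1 atm) above the complex of the two partners at ωB97M-V/def2-TZVP//B3LYP-D3(BJ)/def2-SVP in the gas phase that comes to 13.8 kcal/mol. How far apart do the two zeros lie? Counted from the complex of the two partners the barrier in electronic energy at B3LYP-D3(BJ)/def2-SVP in the gas phase is 9.2 kcal/mol higher than counted from the separated molecules. Keep basis-set superposition in mind: with a double-zeta basis, partners that sit close use each other's basis functions, so the complex and the saddle point both come out a few kcal/mol too low relative to the separated molecules.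

Where does the step lead? The step shows a reaction energy in electronic energy between the minima at the two ends of the path at B3LYP-D3(BJ)/def2-SVP in the gas phase that comes to -41.5 kcal/mol. The step also has a reaction energy in electronic energy between the minima at the two ends of the path at ωB97M-V/def2-TZVP//B3LYP-D3(BJ)/def2-SVP in the gas phase that comes to -41.1 kcal/mol.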